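`c1(-c2[c:9]c(N(C[CH:4]=[CH2:6])C(=O)c3ccccc3)ncc2)sc(nc1-c1ccc(cc1)F)CC`

The bonds to account for are C6-C9 and C6-C4, in the reaction `c1(-c2[c:9]c(N(C[CH:4]=[CH2:6])C(=O)c3ccccc3)ncc2)sc(nc1-c1ccc(cc1)F)CC>>c1(ccccc1)C(N1C[CH:4][CH2:6][c:9]2c1nccc2-c1sc(nc1-c1ccc(cc1)F)CC)=O`. As drawn, C6-C9 forms between C9 of the pyridine ring and C6, the methylene end of the allyl group, and C6-C4 becomes single; no bond breaks. The reaction is a six-membered ring closure by an aryl radical onto an allyl group. C9 carries the unpaired electron in the reactant, and C4 carries it in the product. On one side, C9 is bonded to the ring carbon bearing the amide nitrogen, which holds the allyl group and a benzoyl group. On the other side, C9 is bonded to the ring carbon bearing a thiazole, itself substituted with an ethyl group and a fluorophenyl group.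

Two questions concern the transition state. How long is the forming bond C6-C9 there, and how long is C6-C4? The computed structure has C6-C9 at 2.33 Å at the saddle point, with a C6-C4 distance of 1.34 Å in the transition state. For comparison, the reactant side has C6-C4 measuring 1.32 Å at the start of the path. The other side of the ring closure shows C6-C4 at 1.49 Å at the path's end, beside a C6-C9 length of 1.51 Å at the product end.

How high is the barrier to this closure, and where does the step finish in energy? Energies now enter the discussion: the measure is gas-phase electronic energy, from the minimum on the reactant side. Both geometries and energies were obtained with a neural network potential, OrbMol v2. The closure has a barrier of 3.7 kcal/mol. The step as drawn comes with a reaction energy that comes to -40.1 kcal/mol between the path's two minima. A single initial conformer stands behind the barrier. The potential was fitted to ωB97M-V/def2-TZVPD.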